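Notes to self on this sulfur step. In `CC[S:9]CC(=O)OC`, S9 carries an ethyl group on one side and on the other a methylene that bears the methyl ester group. In `C[C:3](=[O:4])[O:7][OH:1]`, O1 holds H1 and is joined to O7, O7 sits on the carbonyl carbon C3, and O4 is the carbonyl oxygen. The whole step as drawn: `CC[S:9]CC(=O)OC.C[C:3](=[O:4])[O:7][OH:1]>>CC[S@@:9](CC(=O)OC)=[O:1].C[C:3]([OH:4])=[O:7]`.

The step drawn here, read from left to right, is an oxidation of a sulfide or thiophene at sulfur by a peracid. The barrier is computed for the neutral sulfide and the neutral peracid in the gas phase, so it gives no rate, and this step alone does not show how a sulfide compares with its sulfoxide.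

Comparing the two sides, S9-O1 forms, O1-O7 breaks, O1-H1 breaks and H1-O4 forms. In the drawing C3-O4 drops to a single bond and O7-C3 rises to a double bond.

The forecaster reasoned that the sulfide is the nucleophile and that its nucleophilicity sets the barrier. It reasoned that the ester group pulls density through the adjacent carbon and that the sulfur lone pair should be a little less available. The forecaster expected a barrier a little higher than for the most electron-rich sulfides, and it reasoned that a strong oxidant with a weak oxygen-oxygen bond should keep the climb modest. For the overall energy, the forecaster reasoned that a weak oxygen-oxygen single bond is traded for a strong, polar sulfur-oxygen bond. It expected the change from peracid to stable carboxylic acid to help as well, and it expected a strongly downhill step.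

Now the energies. Here the level is ωB97M-V/def2-TZVP//B3LYP-D3(BJ)/def2-SVP in the gas phase, energies are told in electronic energy and a barrier is measured from the separated molecules, save where something else is named. The saddle point comes out at a barrier of 15.8 kcal/mol above the separated molecules, in electronic energy at ωB97M-V/def2-TZVP//B3LYP-D3(BJ)/def2-SVP in the gas phase. On the climb itself, the blind forecast of 14.0 kcal/mol for the barrier in electronic energy above the separated molecules at ωB97M-V/def2-TZVP//B3LYP-D3(BJ)/def2-SVP in the gas phase turned out 1.8 kcal/mol too low, which counts as a hit.

Zero-point energy is the vibrational energy that a molecule keeps even in its lowest state. With that term in, the saddle point stands at a barrier of 15.6 kcal/mol above the separated molecules, in electronic energy with zero-point energy at ωB97M-V/def2-TZVP//B3LYP-D3(BJ)/def2-SVP in the gas phase. Enthalpy places it at a barrier of 15.6 kcal/mol above the separated molecules, in enthalpy at ωB97M-V/def2-TZVP//B3LYP-D3(BJ)/def2-SVP in the gas phase. Passing to free energy brings a barrier of 27.3 kcal/mol above the separated molecules, in free energy (harmonic, 1 atm) at ωB97M-V/def2-TZVP//B3LYP-D3(BJ)/def2-SVP in the gas phase. The barrier, counted from the separated molecules, rises by 11.5 kcal/mol when free energy (harmonic, 1 atm) takes the place of electronic energy at B3LYP-D3(BJ)/def2-SVP in the gas phase. Treating the low modes after Grimme gives a barrier of 28.5 kcal/mol above the separated molecules, in free energy (low modes after Grimme, 1 atm) at ωB97M-V/def2-TZVP//B3LYP-D3(BJ)/def2-SVP in the gas phase. With the other standard state, that treatment comes to a barrier of 26.6 kcal/mol above the separated molecules, in free energy (low modes after Grimme, 1 M) at ωB97M-V/def2-TZVP//B3LYP-D3(BJ)/def2-SVP in the gas phase. The harmonic counterpart stands at a barrier of 25.4 kcal/mol above the separated molecules, in free energy (harmonic, 1 M) at ωB97M-V/def2-TZVP//B3LYP-D3(BJ)/def2-SVP in the gas phase.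

Now where the step leads. The path ends at a reaction energy of -49.8 kcal/mol between the minima at the two ends of the path, in electronic energy at ωB97M-V/def2-TZVP//B3LYP-D3(BJ)/def2-SVP in the gas phase. The same two minima show a reaction energy of -39.7 kcal/mol between the minima at the two ends of the path, in electronic energy at B3LYP-D3(BJ)/def2-SVP in the gas phase. The separate molecules show a reaction energy of -43.2 kcal/mol between the separate, relaxed molecules of the two sides, in electronic energy at ωB97M-V/def2-TZVP//B3LYP-D3(BJ)/def2-SVP in the gas phase. The blind forecast of -54.0 kcal/mol for the reaction energy in electronic energy between the separate, relaxed molecules of the two sides at ωB97M-V/def2-TZVP//B3LYP-D3(BJ)/def2-SVP in the gas phase turned out 10.8 kcal/mol too low.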